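Reading the groups off the drawing, reacting atoms in view: `Fc1cc(F)cc(/[CH:3]=[CH:4]/[CH2:8][N:7]=[N+:9]=[N-:5])c1>>Fc1cc(F)cc([C@@H:3]([N:5]=[N+:9]=[N-:7])[CH:4]=[CH2:8])c1`. On the left, C3 carries one hydrogen and the difluorophenyl ring, whose two fluorines stand meta to the point of attachment, on ring carbons that take no part in the bond changes. C3 is joined by a trans double bond to C4, which carries one hydrogen and the methylene carbon C8. C8 holds two hydrogens and the azide, attached through N7. The azide runs N7, N9, N5, with the formal plus charge on the middle atom N9 and the formal minus charge on the end atom N5. So the aryl ring is attached directly to one end of the alkene, and the azide hangs from the methylene carbon at the other end.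

The step drawn here, read from left to right, is a [3,3]-sigmatropic shift of an allylic azide (Winstein rearrangement).

Now the account of the bonds. Trace the atoms in order: C3, C4, C8, N7, N9, N5. That chain has C3 at one end and N5 at the other. N5-C3 is the new bond, joining those two ends. N7-C8 breaks, in the middle of the chain. So one bond forms and one breaks. C8-C4 rises to a double bond, and C4-C3 drops to a single bond: the alkene moves one position along the carbon chain. N5-N9 and N9-N7 are drawn double on both sides of the arrow. What differs in the drawing is which nitrogen holds carbon: N5 on the right, with the formal minus charge now on the end atom N7. N9 keeps the plus charge.

On the right, C3 holds four different groups: one hydrogen, the difluorophenyl ring, N5 of the azide, and C4. It is a stereocentre, drawn with one definite configuration. C4 keeps its one hydrogen and forms a vinyl group with C8, which is now a terminal methylene. The ring stays on C3 throughout, and the double bond stands one carbon away from it. The azide has gone from a primary carbon, C8, to a benzylic carbon, C3.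

A bond's progress is the share made of its change in Wiberg bond order from end to end of the path; the energies, electronic, in the gas phase, at B3LYP-D3(BJ)/def2-SVP, count from the minimum at the reactant end of the path. This step's barrier is 25.8 kcal/mol and its reaction energy +4.2 kcal/mol. The saddle point has N5-C3 at 2.12 Å (bond order 0.35) and N7-C8 at 2.23 Å (bond order 0.28). On the mean the two forming and breaking bonds have come 54% of their way at the saddle point; the 47 steps of its class computed alike show a median of 53%, eight of ten between 50% and 54%: this step lies at the upper edge of that span, within a point of its end. These steps split at their median reaction energy, +3.7 kcal/mol: the less uphill half has its saddle points at a median of 50%, the other half at 54%: in this class the bonds have come less far at the saddle points of the less uphill steps; this step is of the more uphill half. Three classes, computed alike and ordered by their median reaction energies, each with that median and, behind it, the median of how far the bonds have come at its saddle points: a 1,3-dipolar cycloaddition of a nitrile ylide to a nitrile, 32 steps: -57.0 kcal/mol, 23%; a [2+2] cycloaddition of a ketene with an alkene to a cyclobutanone, 53 steps: -28.4 kcal/mol, 41%; this step's class, 47 steps: +3.7 kcal/mol, 53%. Of every 100 steps of this step's class 0 have the bond in N5-C3's place further along at the saddle point, 94 the one in N7-C8's place, and in 6 the two are level or no call can be made; in this step N7-C8 is the further along. Within 3 points of the median of this step's class: there lie eight of ten or more of its steps, and so much a next step of the class has to allow for; less far the less uphill that next step is.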